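The bonds to be made and broken in `CC(C)(C)c1cc[c:5]([O:9][C:6](C)=[S:7])cc1>>CC(C)(C)c1cc[c:5]([S:7][C:6](C)=[O:9])cc1` are C5-S7, which forms, and C5-O9, which breaks. As drawn, from left to right, this step is a 1,3 shift of an aryl group from oxygen to sulfur in O-aryl thiono compounds. The reactant `C[C:6](=[S:7])[O:9][c:5]1ccc(C(C)(C)C)cc1` is the thionoester of a phenol. C5 is the ring carbon that carries the oxygen, a tert-butyl group stands on the ring carbon para to it, and the two ring neighbours of C5 each bear a hydrogen. O9 is a bridging atom, singly bonded to C5 and to C6. C6 is the thiocarbonyl carbon: it bears a methyl group, its single bond to O9 and its double bond to S7. S7 is a terminal atom with C6 as its one neighbour, and O9 and S7 stand on the same carbon. In the same step, C6-S7 drops to a single bond and O9-C6 rises to a double bond. In the thioester `C[C:6](=[O:9])[S:7][c:5]1ccc(C(C)(C)C)cc1`, S7 now links C5 to C6, and O9 is a carbonyl oxygen with C6 as its one neighbour. The geometries come from B3LYP-D3(BJ)/def2-SVP; the barriers, electronic energies in the gas phase, count from the reactant at its lowest located minimum. This step's barrier reads 42.5 kcal/mol at B3LYP-D3(BJ)/def2-SVP and 44.6 kcal/mol at ωB97M-V/def2-TZVP, a move by +2.1 kcal/mol. Computed alike, 253 steps of its class show a median move of +1.6 kcal/mol; eight of ten of those steps lie between +1.0 kcal/mol and +2.2 kcal/mol: this step lies inside that span. For a next step of this class computed alike, add the class's median to its barrier at B3LYP-D3(BJ)/def2-SVP and allow 0.6 kcal/mol either way for the barrier at ωB97M-V/def2-TZVP: among the steps counted the allowance covered eight of ten or more. If nothing is added, this step's barrier at B3LYP-D3(BJ)/def2-SVP is 2.1 kcal/mol off the one at ωB97M-V/def2-TZVP; the sum with the median, 44.1 kcal/mol, is 0.5 kcal/mol off, within the allowance. This step is itself among the 253 steps counted.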